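Start from the groups at the reacting atoms, as drawn: `C/[N+:8]([CH2-:1])=[CH:4]/[C:5](C)=O.CC(C)[C:6]#[CH:9]>>CC(C)[C:6]1=[CH:9][C@@H:4]([C:5](C)=O)[N:8](C)[CH2:1]1`. As drawn, from left to right, this step is a 1,3-dipolar cycloaddition of an azomethine ylide to an alkyne. In the ylide, N8 carries the formal positive charge and a methyl group, and it is bonded to two further carbons. C1 is a methylene end with the formal negative charge. C4, joined to N8 by a double bond, carries one hydrogen and, through C5, the acetyl group. The alkyne is terminal: C9 carries one hydrogen, and C6 carries the isopropyl group. Two bonds form, C4-C9 and C1-C6, each joining a carbon of the ylide to a carbon of the alkyne. The triple bond C9-C6 becomes a double bond, and the double bond at N8 is gone, along with both formal charges. New in the product is a five-membered ring with one nitrogen and one carbon-carbon double bond; C4 is now a stereocentre bearing the acetyl group, and the isopropyl group stands on an alkene carbon. On geometries from B3LYP-D3(BJ)/def2-SVP throughout: electronic energies in the gas phase, with barriers from the separated molecules. 13.0 kcal/mol at B3LYP/def2-SVP, 4.1 kcal/mol at B3LYP-D3(BJ)/def2-SVP: this step's barrier moves by -8.9 kcal/mol between the two. In its class 209 steps are computed alike, median move -8.3 kcal/mol; eight of ten are found in the span from -10.0 kcal/mol to -6.9 kcal/mol: this step lies inside that span. Take what B3LYP/def2-SVP gives for the barrier of a next step computed alike, add the class's median, and the result estimates the B3LYP-D3(BJ)/def2-SVP barrier within an allowance of 1.7 kcal/mol: in the class itself that held for eight of ten or more of the steps. Left as it stands, this step's 13.0 kcal/mol at B3LYP/def2-SVP lies 8.9 kcal/mol from its barrier at B3LYP-D3(BJ)/def2-SVP; the sum comes to 4.7 kcal/mol with the median, 0.6 kcal/mol away: within the allowance. This step is itself among the 209 steps counted.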